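`CC[C:2](C)=[N+:5]=[N-:4].COC(OC)[C:9]#[CH:8]`

C2, the diazo carbon, carries an ethyl group and a methyl group; the alkyne carbon C9 carries a carbon with two methoxy groups on it, and its triple-bond partner C8 carries one hydrogen: `CC[C:2](C)=[N+:5]=[N-:4].COC(OC)[C:9]#[CH:8]>>CC[C@@:2]1(C)[N:5]=[N:4][CH:8]=[C:9]1C(OC)OC`. As drawn, from left to right, this step is a 1,3-dipolar cycloaddition of a diazo compound to an alkyne. One molecule is a diazo compound, a chain of C2, N5 and N4, drawn with double bonds from C2 to N5 and from N5 to N4, with a formal plus charge on the middle atom N5 and a formal minus charge on the end atom N4. The other is a terminal alkyne, with C9 and C8 joined by a triple bond. Two bonds form, C2-C9 and N4-C8, and they close a five-membered ring of C2, N5, N4, C8 and C9 in the product. C2-N5 drops to a single bond. C9-C8 drops to a double bond. The product as drawn has no formal charges. C2 in the product has four different groups on it: ethyl, methyl, N5 and C9, drawn as one mirror form. The structures are the gas-phase ones throughout, and a solvent model is laid on them in single-point calculations; the zero of every barrier is the separated molecules; the barriers told here are electronic energies, all at B3LYP-D3(BJ)/def2-SVP. From the gas phase to a conductor-like polarizable continuum model of toluene this step's barrier goes from 5.3 kcal/mol to 6.6 kcal/mol: the change of medium shifts the barrier by +1.3 kcal/mol. Across the 739 steps counted in this class, the shift of the barrier has +1.0 kcal/mol as its median and +0.1 kcal/mol to +1.7 kcal/mol as the span of eight in ten; this step does not belong to those counted and lies within that span. With a further step of the class in view, the barrier in the gas phase plus 1.0 kcal/mol serves as the estimate of the one in the conductor-like model of toluene; the margin that goes with the estimate is 0.9 kcal/mol, the farthest that the span runs from its median; the margin is on the shift alone, not on how true the continuum model is; at 0.9 kcal/mol the margin is over half of the median's 1.0 kcal/mol: the rule says which way the barrier shifts rather than how far. For the step at hand, 5.3 kcal/mol plus 1.0 kcal/mol gives 6.3 kcal/mol, and the calculation in the conductor-like model of toluene has 6.6 kcal/mol, and that leaves 0.3 kcal/mol, inside the margin; had nothing been added, 1.3 kcal/mol would lie between the two.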